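Let us put on the board what the forecaster could see: the two drawn molecules, the product, the list of bonds that change, and the question. What it could not see is any energy, any length, any bond order. The reaction is `N[C:6](O)=[O:1].C[CH:3](C)[OH:9]>>C[CH:3](C)[O:1][C:6](N)(O)[OH:9]`, and partner A is `N[C:6](=[O:1])O`, which bears O1 and C6, and partner B is `C[CH:3](C)[OH:9]`, which bears C3 and O9. Reading the drawing, O9-C6 forms, C3-O1 forms, C3-O9 breaks, and C6-O1 drops to a single bond. The isopropyl carbon leaves its own oxygen and ends up on the former carbonyl oxygen, while the hydroxyl group it gave away lands on the carbonyl carbon. The reacting atoms O1, C6, O9 and C3 form a ring of four atoms at the transition state, and no proton moves.

From that picture the forecaster reasoned that C3 would have to pass as a formally cationic fragment between two oxygens. It reasoned that backside attack on the saturated carbon should be impossible with the entering and the leaving oxygen tied to the same carbonyl unit. The methyl groups on C3 were expected to steady the developing positive charge only slightly, and the amino group on C6 was expected to help O1 only slightly. The forecaster concluded that the barrier should be very high. It pictured both oxygen contacts of C3 as stretched and roughly equal at the saddle point. The forecaster judged that the transition state would be central, since the bond made and the bond lost at C3 were thought to be of the same type.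

Now we walk through the calculation, geometry to begin with. We look at the contact that C3 is giving up. The path starts with C3-O9 measuring 1.43 Å at the reactant end of the path, and the optimised saddle point has C3-O9 measuring 2.13 Å at the transition state. On that distance, the forecast of 2.00 Å for C3-O9 is 0.13 Å shorter than the calculated value and counts as a hit. Next comes the contact that C3 is reaching for: the saddle point shows C3-O1 measuring 2.27 Å, against C3-O1 measuring 1.44 Å at the product end of the path. The blind forecast of 2.05 Å for C3-O1 at the transition state is 0.22 Å shorter than the calculated value. The remaining new bond of the ring appears with O9-C6 measuring 1.53 Å. The vibration that carries the system over the top is a single imaginary frequency of 491i cm-1, and within it C3-O9 makes up 48% of the stretching of the three forming and breaking bonds in the imaginary mode.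

How far has each bond come in electronic terms? A word on definitions for the board: the charges are IAO charges and the bond orders are of Wiberg's kind, in the IAO basis, at B3LYP-D3(BJ)/def2-SVP. In these terms O9-C6 has covered 76% of the way to its product bond order at the transition state, and C3-O9 has covered 66% of the way to its product bond order. For the bond from C3 to the carbonyl oxygen, C3-O1 has covered 28% of the way to its product bond order. Averaged over the ring, the three forming and breaking bonds have made 57% of their change in bond order on average. As to where the saddle point sits on the path, the blind forecast that the transition state would be central holds: the transition state is central. We can also ask where the electrons go: partner B has given up 0.33 e of charge at the transition state.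

That leaves the height. We fix the convention: unless something else is named, an energy here is an electronic energy at ωB97M-V/def2-TZVP on geometries from B3LYP-D3(BJ)/def2-SVP in the gas phase, and a barrier is counted from the complex of the two partners. The product side comes with a 15.4 kcal/mol reaction energy in electronic energy between the minima at the two ends of the path at ωB97M-V/def2-TZVP//B3LYP-D3(BJ)/def2-SVP in the gas phase. What does it cost each molecule to take its shape in the ring? In the computed decomposition, the electronic distortion energy of partner A at B3LYP-D3(BJ)/def2-SVP in the gas phase, 46.8 kcal/mol, is smaller than that of partner B, 65.0 kcal/mol. Set against these is an electronic interaction energy of -37.2 kcal/mol between the two distorted partners at the transition state at B3LYP-D3(BJ)/def2-SVP in the gas phase. We check a second functional, which yields a barrier of 89.2 kcal/mol in electronic energy above the complex of the two partners at M06-2X/def2-TZVP//B3LYP-D3(BJ)/def2-SVP in the gas phase. The reference value on our board is a barrier of 85.7 kcal/mol in electronic energy above the complex of the two partners at ωB97M-V/def2-TZVP//B3LYP-D3(BJ)/def2-SVP in the gas phase. For this height, the blind forecast of 58.0 kcal/mol for the barrier in electronic energy above the complex of the two partners at ωB97M-V/def2-TZVP//B3LYP-D3(BJ)/def2-SVP in the gas phase lies 27.7 kcal/mol under the calculated value.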